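What has to change in `Cl[C:7]1=[CH:2][CH2:5][S:8][CH:1]=[CH:9]1>>Cl/[C:7]([CH:2]=[CH2:5])=[CH:9]/[CH:1]=[S:8]`, and what barrier does that step have?

Start with the bonds: S8-C5 has to break, and no new bond joins atoms that start apart. The step drawn here, read from left to right, is a six-electron ring opening of a 2H-thiopyran, in which the bond from sulfur to the saturated ring carbon breaks, to an open-chain thiocarbonyl compound with a cis middle double bond. In the reactant, S8 links C5 and C1 in a six-membered ring, C5 is the methylene carbon, and C7 carries the chlorine between the two ring double bonds, C2-C7 and C9-C1. Across the step, C5-C2 rises to a double bond, C2-C7 drops to a single bond, C7-C9 rises to a double bond, C9-C1 drops to a single bond, and S8-C1 rises to a double bond. The product is a chain: S8 is now a terminal sulfur bonded to C1 alone, and C5 is a methylene end.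

Both barriers are electronic energies in the gas phase, counted from the reactant at its lowest located minimum, on geometries from B3LYP-D3(BJ)/def2-SVP. This step's barrier is 22.3 kcal/mol at B3LYP-D3(BJ)/def2-SVP and 30.5 kcal/mol at ωB97M-V/def2-TZVP: it moves by +8.2 kcal/mol. The moves of 290 steps computed alike in its class have the median +8.0 kcal/mol; the middle eight tenths reach from +7.2 kcal/mol to +8.5 kcal/mol: this step lies inside that span. The barrier at B3LYP-D3(BJ)/def2-SVP with the class's median added came within 0.8 kcal/mol of the barrier at ωB97M-V/def2-TZVP in eight of ten or more of these steps: allow for as much on a next step of the class. The bare distance between this step's two barriers is 8.2 kcal/mol; the class's median added gives a sum of 30.3 kcal/mol, 0.2 kcal/mol away: within the allowance. This step is one of the 290 steps counted.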